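`CC(C)/[CH:3]=[S+:5]/[O-:1].N#Cc1cccc([C:6]#[CH:7])c1`

The ring in which the bonds change has five atoms: C3, S5 and O1 from one molecule, C6 and C7 from the other. The whole step, as drawn, is `CC(C)/[CH:3]=[S+:5]/[O-:1].N#Cc1cccc([C:6]#[CH:7])c1>>CC(C)[C@H:3]1[S:5][O:1][CH:7]=[C:6]1c1cccc(C#N)c1`.

The molecule that brings three of these atoms is `CC(C)/[CH:3]=[S+:5]/[O-:1]`. C3 carries one hydrogen and an isopropyl group and is double-bonded to S5. S5 carries a formal positive charge and is single-bonded to O1, which carries a formal negative charge. As drawn, the isopropyl group stands trans to O1 across the double bond between C3 and S5.

The other molecule is `N#Cc1cccc([C:6]#[CH:7])c1`, a terminal alkyne on a benzene ring. C7 is the end carbon of the triple bond and bears a hydrogen. C6 is the inner carbon and bears the benzene ring, and that ring carries a cyano group meta to the alkyne.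

In this step, the new bond C3-C6 forms and the new bond O1-C7 forms. C3-S5 drops to a single bond and C6-C7 drops to a double bond. The link S5-O1 is drawn as a single bond on both sides.

The product is `CC(C)[C@H:3]1[S:5][O:1][CH:7]=[C:6]1c1cccc(C#N)c1`, a neutral five-membered ring of one sulfur, one oxygen and three carbons. Going round it, the order is C3, S5, O1, C7, C6 and back to C3. The isopropyl group stays on C3, which also keeps its hydrogen and is drawn as a stereocentre. C7 keeps its hydrogen and now carries O1. The benzene ring stays on C6, the ring carbon next to C3. The cyano group stays where it was on the benzene ring, outside the new five-membered ring.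

49 reactions that we have computed ourselves make up a card of this reaction's class: each, as drawn, a 1,3-dipolar cycloaddition of a sulfine (a thiocarbonyl oxide) to an alkyne, each with a path that joins its two ends; all of them are computed here along the path that bonds the substituted carbon of the alkyne to the carbon end of the dipole, and vary in the group trans to the oxygen on the thiocarbonyl S-oxide's hydrogen-bearing carbon and in the group on the triple bond. At ωB97M-V/def2-TZVP//B3LYP-D3(BJ)/def2-SVP in the gas phase, all energies are electronic; a barrier counts from the separated molecules. The card's median barrier is 16.8 kcal/mol, and eight of ten of its barriers lie between 14.8 kcal/mol and 23.4 kcal/mol. How far such an estimate carries, the members show: left out in turn and given the median of the others, they are missed by 2.6 kcal/mol on the mean; for 53% of them the estimate lies within two kcal/mol. Made without this reaction, the estimate is 16.8 kcal/mol. Calculated, the barrier is 20.7 kcal/mol. That lies inside the span of the card's middle eight tenths. The estimate missed by 3.9 kcal/mol, too low; that is larger than the card's mean error of 2.6 kcal/mol. At the saddle point, for C3-C6 the card's middle eight tenths run from 2.29 Å to 2.43 Å, the card's estimate is 2.35 Å, the calculated length 2.40 Å; for O1-C7 the card's middle eight tenths run from 1.92 Å to 2.09 Å, the card's estimate is 2.02 Å, the calculated length 1.93 Å. As judged by how far its bonds have changed, the saddle point is early.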